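I start with the bonds in `C[CH2:1][OH:8].COC[C:7](c1ccncc1)=[O:4]>>C[CH:1]=[O:8].COC[C@H:7](c1ccncc1)[OH:4]`: H1-C7 and H8-O4 form, H1-C1 and O8-H8 break. As drawn, from left to right, this step is an uncatalysed transfer of two hydrogens from an alcohol to a carbonyl group. Now I read the partners. In `C[CH2:1][OH:8]`, C1 carries H1 and O8, and O8 carries H8. In `COC[C:7](=[O:4])c1ccncc1`, C7 is double-bonded to O4 and also carries a six-membered ring with one nitrogen and a methylene bearing a methoxy group. So H1 passes from C1 to C7, and H8 passes from O8 to O4. C1-O8 rises to a double bond in `C[CH:1]=[O:8]`. C7-O4 drops to a single bond in `COC[C@@H:7]([OH:4])c1ccncc1`. There C7 carries four different groups: the former H1, O4, the ring and the side chain.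

That settles the bonds. Two questions stay open. How high is the barrier at each level? What sign does the reaction energy take at each level?

I pin down the structures. The saddle point and the minima on both sides were optimised at B3LYP-D3(BJ)/def2-SVP. Every other level is a single point on those structures. I fix my ground: the setting, unless another is named: electronic energy, B3LYP-D3(BJ)/def2-SVP, the gas phase, with a barrier measured from the separated molecules.

The calculation finds a barrier that comes to 18.3 kcal/mol above the separated molecules, in electronic energy at B3LYP-D3(BJ)/def2-SVP in the gas phase. For the two sides I note a reaction energy of -0.4 kcal/mol between the separate, relaxed molecules of the two sides, in electronic energy at B3LYP-D3(BJ)/def2-SVP in the gas phase. That is my reference, and I commit to it.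

I turn to the next entry. This saddle point now has a barrier that comes to 27.7 kcal/mol above the separated molecules, in electronic energy at B3LYP/6-31G(d)//B3LYP-D3(BJ)/def2-SVP in the gas phase. Beside it I write a reaction energy of -0.1 kcal/mol between the separate, relaxed molecules of the two sides, in electronic energy at B3LYP/6-31G(d)//B3LYP-D3(BJ)/def2-SVP in the gas phase. In electronic energy in the gas phase, the change from B3LYP-D3(BJ)/def2-SVP to B3LYP/6-31G(d)//B3LYP-D3(BJ)/def2-SVP raises the barrier, counted from the separated molecules, by 9.4 kcal/mol.

I move on to another functional. Here I get a barrier that comes to 15.8 kcal/mol above the separated molecules, in electronic energy at PBE0-D3(BJ)/def2-SVP//B3LYP-D3(BJ)/def2-SVP in the gas phase. The two sides give a reaction energy of -1.1 kcal/mol between the separate, relaxed molecules of the two sides, in electronic energy at PBE0-D3(BJ)/def2-SVP//B3LYP-D3(BJ)/def2-SVP in the gas phase. In electronic energy in the gas phase, the change from B3LYP-D3(BJ)/def2-SVP to PBE0-D3(BJ)/def2-SVP//B3LYP-D3(BJ)/def2-SVP lowers the barrier, counted from the separated molecules, by 2.5 kcal/mol.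

I keep that functional and change the basis set. The saddle point has a barrier that comes to 20.1 kcal/mol above the separated molecules, in electronic energy at PBE0-D3(BJ)/def2-TZVP//B3LYP-D3(BJ)/def2-SVP in the gas phase. The two sides come with a reaction energy of -1.3 kcal/mol between the separate, relaxed molecules of the two sides, in electronic energy at PBE0-D3(BJ)/def2-TZVP//B3LYP-D3(BJ)/def2-SVP in the gas phase. In electronic energy in the gas phase, the change from B3LYP-D3(BJ)/def2-SVP to PBE0-D3(BJ)/def2-TZVP//B3LYP-D3(BJ)/def2-SVP raises the barrier, counted from the separated molecules, by 1.8 kcal/mol.

One family remains. I record a barrier that comes to 21.7 kcal/mol above the separated molecules, in electronic energy at ωB97X-D/def2-SVP//B3LYP-D3(BJ)/def2-SVP in the gas phase. Next to it goes a reaction energy of -1.2 kcal/mol between the separate, relaxed molecules of the two sides, in electronic energy at ωB97X-D/def2-SVP//B3LYP-D3(BJ)/def2-SVP in the gas phase. In electronic energy in the gas phase, the change from B3LYP-D3(BJ)/def2-SVP to ωB97X-D/def2-SVP//B3LYP-D3(BJ)/def2-SVP raises the barrier, counted from the separated molecules, by 3.4 kcal/mol.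

One entry is left. I write down a barrier that comes to 26.2 kcal/mol above the separated molecules, in electronic energy at ωB97X-D/6-311+G(d,p)//B3LYP-D3(BJ)/def2-SVP in the gas phase. The two sides close with a reaction energy of -1.6 kcal/mol between the separate, relaxed molecules of the two sides, in electronic energy at ωB97X-D/6-311+G(d,p)//B3LYP-D3(BJ)/def2-SVP in the gas phase. In electronic energy in the gas phase, the change from B3LYP-D3(BJ)/def2-SVP to ωB97X-D/6-311+G(d,p)//B3LYP-D3(BJ)/def2-SVP raises the barrier, counted from the separated molecules, by 7.9 kcal/mol.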